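`C/[C:8](=[NH+:4]/[CH2-:2])[C@H:3](O)[CH:7](C)C`

Let us put the bonds on the board. C7-C2 forms and C7-C3 breaks. That is the whole list of bonds that are made or lost as drawn, and both of them involve the same carbon, C7.

Here is the starting structure with its labels, `C/[C:8](=[NH+:4]/[CH2-:2])[C@H:3](O)[CH:7](C)C`, and here is where it ends, `C/[C:8]([NH:4][CH2:2][CH:7](C)C)=[CH:3]\O`. We read the reactant from left to right. C8 carries a methyl group and is doubly bonded to N4, which bears the formal positive charge and one hydrogen. N4 is bonded to C2, a methylene end with the formal negative charge. On the other side C8 is bonded to C3, the carbon with the hydroxyl group, and C3 holds C7, the central carbon of an isopropyl group. In the product the isopropyl group sits on C2, N4 is a neutral amine nitrogen with single bonds to C2 and C8, and C8-C3 rises to a double bond, so that C3 is now an alkene carbon bearing the hydroxyl group. The formal charges are gone.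

So C7 leaves C3 and arrives at C2, and the chain it travels across is C3, C8, N4, C2. What do we want to know? How high is the climb? Where on the path does the transition state lie? How do the two bonds at C7 stand at given points along the way? Does the path pass through anything in between?

Two conventions are needed for what comes next. For the energies, energies are given in electronic energy at B3LYP-D3(BJ)/def2-SVP in the gas phase, unless something else is named, and a barrier is counted from the minimum at the reactant end of the path. For the bonds, by bond order is meant the Wiberg bond order in the IAO basis, by charge the IAO charge.

We start near the reactant end and look at C7 and its two partners, C3 and C2. In the calculation, 26% into the stretch of the path in which the bonds change, the electronic energy at B3LYP-D3(BJ)/def2-SVP in the gas phase stands at 34.4 kcal/mol above the minimum at the reactant end of the path; C7-C2 is 2.71 Å long (bond order 0.13), C7-C3 is 1.99 Å long (0.72).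

Now for the shape of the whole path: the path has a single stage. Where is its top? The computed path says that the transition state comes at 50% of the stretch of the path in which the bonds change, and judged by how far the bond changes have come, the transition state is central. At the top we look again at the two distances from C7, and there, 50% into the stretch of the path in which the bonds change, the electronic energy at B3LYP-D3(BJ)/def2-SVP in the gas phase stands at 42.6 kcal/mol above the minimum at the reactant end of the path; C7-C2 is 2.47 Å long (bond order 0.37), C7-C3 is 2.26 Å long (0.40).

How do the two bonds share the path? For the new bond, C7-C2 reaches half of its change at 59% of the stretch of the path in which the bonds change. For the old one, C7-C3 reaches half of its change at 44% of that stretch.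

The height of the climb is the next entry on the board. The path's own level yields a barrier of 42.6 kcal/mol in electronic energy above the minimum at the reactant end of the path at B3LYP-D3(BJ)/def2-SVP in the gas phase. A single-point energy on the same geometries yields a barrier of 45.2 kcal/mol in electronic energy above the minimum at the reactant end of the path at ωB97M-V/def2-TZVP//B3LYP-D3(BJ)/def2-SVP in the gas phase.

What remains is the product end. There we look at how close C7 has come to C2, what is left between C7 and C3, and where the energy stands. Close to the end of the stretch, 96% into the stretch of the path in which the bonds change, the electronic energy at B3LYP-D3(BJ)/def2-SVP in the gas phase stands at 8.3 kcal/mol above the minimum at the reactant end of the path; C7-C2 is 1.85 Å long (bond order 0.87), C7-C3 is 2.58 Å long (0.03).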